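Study notes on one step, as drawn: `c1ccc(Sc2nc3[nH]c(CC)c(c3[c:1](n2)[Cl:6])C(=O)C)cn1.C[NH:3]C>>O=C(C)c1c(CC)[nH]c2c1[c:1]([NH+:3](C)C)nc(n2)Sc1cccnc1.[Cl-:6]`.

On seeing the structures, the forecaster thought that the ring nitrogens would hold the negative charge from attack at C1. The forecaster reasoned that the fused pyrrole would work against this by donating electrons into the ring. It reasoned that the main difficulty would be separating charge between two neutral partners, with an ammonium centre on one side and a departing chloride on the other. The forecaster expected relief only from the amine hydrogen leaning toward the chloride. It pictured a single saddle point in which nitrogen attack and chloride loss would be coupled. The forecaster judged that the barrier would have to pay for that charge separation. Because the charge-separated side should lie uphill, the forecaster expected a transition state late in nitrogen attack. It guessed that C1-N3 would be well formed but long, and that C1-Cl6 would be clearly stretched with help from the amine hydrogen.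

The step is an attack by a neutral amine on a chlorine-bearing heteroaryl carbon.

Reading the drawing itself: the core is a six-membered ring with two nitrogens, fused to a five-membered ring with one nitrogen. It also bears an ethyl group, an acetyl group and a pyridine ring linked through sulfur. C1 carries the chlorine and sits next to a ring nitrogen. C1-N3 forms and C1-Cl6 breaks. On the product side N3 carries the positive charge, and the chlorine stands apart as chloride.

On to the calculation. OrbMol v2 (a neural network potential) yielded both energies and geometries. For these notes, counting starts at the complex of the two partners, in gas-phase free energy (low modes after Grimme, at 298 K and 1 atm), save where noted.

How high is the step? The calculation gives a barrier that comes to 11.4 kcal/mol. The blind guess of 31.0 kcal/mol for the barrier was 19.6 kcal/mol too high. Across the whole step there is a reaction energy of -12.6 kcal/mol between the path's two minima, where the products lie together as an ion pair. The guess that the charge-separated side would lie uphill did not hold for this ion pair at this level. The barrier rests on a single initial conformer.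

Next, the bonds. Charges and Wiberg bond orders were taken from GFN2-xTB. The saddle point carries a C1-N3 bond order of 0.34 at the transition state, beside a C1-Cl6 bond order of 0.91.

Turning to the bond being made, the geometry has C1-N3 measuring 1.99 Å at the transition state. The guess of 1.70 Å for C1-N3 was 0.29 Å too short. For reference, the same bond shows a C1-N3 distance of 1.46 Å at the product end of the path.

Now the bond to chlorine: the optimised structures show C1-Cl6 of length 1.73 Å at the start of the path, then C1-Cl6 measuring 1.79 Å at the transition state. The forecast of 2.15 Å for C1-Cl6 proved 0.36 Å too long. The potential approximates ωB97M-V/def2-TZVPD. The energy of the saddle point was lowered by three tenths of a kcal/mol, to match DFT on similar steps.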